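Student: I have two calculated barriers for methylketene adding to a hydrazone; what do I allow between them, here and on a next step of this kind?

Tutor: Start with the drawing, `C[CH:8]=[C:3]=O.C/[CH:2]=[N:9]\N>>C[CH:8]1[C:3](=O)[N:9](N)[CH:2]1C`: C8 bears a methyl group and a hydrogen and is double-bonded to C3, which also bears the ketene oxygen, while C2 bears a methyl group and a hydrogen and is double-bonded to N9, which bears an amino group. The steps classed with this one are steps that start from two molecules, taken from a public data set and computed anew; they share one pattern of bonds with it: a carbon-carbon bond forms, a carbon-nitrogen bond forms, a carbon-carbon double bond becomes a single bond and a carbon-nitrogen double bond becomes a single bond. Membership goes by the changing bonds and by which of them share an atom, not by what else the molecules bear; the largest member has 10 non-hydrogen atoms. The molecule on the left is methylketene, with C3 as its central carbon and C8 as its methyl-bearing end. The molecule on the right is the hydrazone of acetaldehyde, with C2 as its imine carbon and N9 as its imine nitrogen. C2-C8 forms between the imine carbon and the methyl-bearing end of the ketene. N9-C3 forms between the imine nitrogen and the central carbon of the ketene. C8-C3 drops to a single bond. C2-N9 drops to a single bond. What is new in the product is a four-membered ring, a beta-lactam, where C3 is now an amide carbonyl carbon and N9 is an amide nitrogen still bearing its amino group. Geometries from B3LYP-D3(BJ)/def2-SVP; on them electronic energies in the gas phase, barriers from the separated molecules. 31.2 kcal/mol at B3LYP/def2-SVP, 24.9 kcal/mol at B3LYP-D3(BJ)/def2-SVP: this step's barrier moves by -6.3 kcal/mol between the two. That move has a median of -7.2 kcal/mol in its class (85 steps computed alike) and runs from -8.4 kcal/mol to -5.9 kcal/mol in eight of ten: this step lies inside that span. Take the barrier at B3LYP/def2-SVP of a next step computed alike and add the median of its class; the barrier at B3LYP-D3(BJ)/def2-SVP should lie within 1.3 kcal/mol of that: in the class itself that held for eight of ten or more of the steps. With nothing added this step's barriers at B3LYP/def2-SVP and at B3LYP-D3(BJ)/def2-SVP lie 6.3 kcal/mol apart; once the median is added the distance is 0.9 kcal/mol (the sum: 24.0 kcal/mol): within the allowance. This step is one of the 85 steps counted.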